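In `C/[N:6]=[CH:4]/[N:1]1C[CH2:5]1>>C[N:6]1[CH:4]=[N:1]C[CH2:5]1` the bond to be made is C5-N6 and the bond to be broken is C5-N1. The class of this step gathers steps that start from one molecule, drawn from two public data sets and recomputed alike, in each of which, as here, a carbon-nitrogen bond forms, a carbon-nitrogen bond breaks, a carbon-nitrogen single bond becomes a double bond and a carbon-nitrogen double bond becomes a single bond. The class takes in which changing bonds share an atom and leaves out all else in a structure; in size the members go up to 9 non-hydrogen atoms. The reactant `C/[N:6]=[CH:4]/[N:1]1C[CH2:5]1` is an amidine. Its carbon C4 carries one hydrogen, a double bond to N6 and a single bond to N1. N6 carries a methyl group in addition to its bond to C4. N1 is the nitrogen of an aziridine, a three-membered ring made up of N1, C5 and one other methylene carbon, and it bears no hydrogen. C5 is a methylene carbon of that ring, bonded to N1 and to the other ring carbon. Loss of C5-N1 opens the three-membered ring, C4-N1 rises to a double bond, and N6-C4 drops to a single bond. At the saddle point the reacting atoms N1, C4, N6 and C5 form a ring of four atoms. The product `C[N:6]1[CH:4]=[N:1]C[CH2:5]1` is an imidazoline, a cyclic amidine with a new five-membered ring of N1, C4, N6, C5 and the methylene carbon that links C5 to N1. In this ring N6 bears the methyl group, C4 and C5, while N1 is joined to C4 by the double bond.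

The geometries come from B3LYP-D3(BJ)/def2-SVP; the barriers, electronic energies in the gas phase, count from the minimum at the reactant end of the path. 45.5 kcal/mol at B3LYP-D3(BJ)/def2-SVP, 50.6 kcal/mol at ωB97M-V/def2-TZVP: this step's barrier moves by +5.1 kcal/mol between the two. The 83 steps of its class computed alike show -0.6 kcal/mol in the median for that change, eight of ten between -2.2 kcal/mol and +4.5 kcal/mol: this step lies over the upper end of that span. The class's median move, -0.6 kcal/mol, is smaller than the allowance, so it is the allowance that counts; the barrier at ωB97M-V/def2-TZVP of a next step computed alike is estimated by its barrier at B3LYP-D3(BJ)/def2-SVP with the class's median added, give or take 5.1 kcal/mol: it held in eight of ten or more of these steps. Left as it stands, this step's 45.5 kcal/mol at B3LYP-D3(BJ)/def2-SVP lies 5.1 kcal/mol from its barrier at ωB97M-V/def2-TZVP; adding the median gives 44.9 kcal/mol and leaves 5.7 kcal/mol: outside the allowance; here the barrier at B3LYP-D3(BJ)/def2-SVP taken as it is lies nearer than the sum. This step is one of the 83 steps counted.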